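In `COC[C:6]#[N+:3][S-:4].FC(F)(F)[C:2]#[CH:9]>>COC[c:6]1[n:3][s:4][cH:9][c:2]1C(F)(F)F`, a methoxymethyl group sits on C6, which is triply bonded to N3, and N3 carries S4 at the end of the chain, with a formal plus on N3 and a formal minus on S4. In the other partner, a trifluoromethyl group sits on C2 of the triple bond, and the far end, C9, bears a hydrogen. As drawn, from left to right, this step is a 1,3-dipolar cycloaddition of a nitrile sulfide to an alkyne. Two bonds form, C6-C2 and S4-C9. The product is a five-membered ring.

The forecaster reasoned that the trifluoromethyl group would drain electron density from the alkyne and lower its empty orbital. It thought the filled orbital of the dipole would interact well with that empty orbital. A low barrier should result, since the two partners should be well matched. Some barrier should remain, since two pi systems must distort to bond. The forecaster judged the nitrile sulfide a fragile, high-energy dipole. It expected the stable ring of the product to make the step strongly downhill, with two new sigma bonds replacing two pi bonds.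

What follows is electronic energy at ωB97M-V/def2-TZVP on geometries from B3LYP-D3(BJ)/def2-SVP in the gas phase wherever nothing else is named, with each barrier counted from the separated molecules. The calculation finds a barrier in electronic energy above the separated molecules at ωB97M-V/def2-TZVP//B3LYP-D3(BJ)/def2-SVP in the gas phase that comes to 5.1 kcal/mol. As for the height of this climb, the blind forecast of 11.0 kcal/mol for the barrier in electronic energy above the separated molecules at ωB97M-V/def2-TZVP//B3LYP-D3(BJ)/def2-SVP in the gas phase was 5.9 kcal/mol too high.

The other kinds of energy follow from this bare figure. Zero-point energy enters in a barrier in electronic energy with zero-point energy above the separated molecules at ωB97M-V/def2-TZVP//B3LYP-D3(BJ)/def2-SVP in the gas phase that comes to 5.8 kcal/mol. The enthalpy counterpart is a barrier in enthalpy above the separated molecules at ωB97M-V/def2-TZVP//B3LYP-D3(BJ)/def2-SVP in the gas phase that comes to 5.5 kcal/mol. The free energy of activation is the free-energy difference between the saddle point and the starting point of the count, the quantity that enters the rate constant. The harmonic treatment gives a barrier in free energy (harmonic, 1 atm) above the separated molecules at ωB97M-V/def2-TZVP//B3LYP-D3(BJ)/def2-SVP in the gas phase that comes to 17.6 kcal/mol. Going from electronic energy to free energy (harmonic, 1 atm) at B3LYP-D3(BJ)/def2-SVP in the gas phase raises the barrier, counted from the separated molecules, by 12.5 kcal/mol. The treatment of the low modes gives a barrier in free energy (low modes after Grimme, 1 atm) above the separated molecules at ωB97M-V/def2-TZVP//B3LYP-D3(BJ)/def2-SVP in the gas phase that comes to 18.5 kcal/mol. The change of standard state appears in a barrier in free energy (harmonic, 1 M) above the separated molecules at ωB97M-V/def2-TZVP//B3LYP-D3(BJ)/def2-SVP in the gas phase that comes to 15.8 kcal/mol. With the low modes after Grimme, it appears in a barrier in free energy (low modes after Grimme, 1 M) above the separated molecules at ωB97M-V/def2-TZVP//B3LYP-D3(BJ)/def2-SVP in the gas phase that comes to 16.6 kcal/mol.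

The count can also start elsewhere, since the two partners form a complex. From that zero, the saddle point stands at a barrier in electronic energy above the complex of the two partners at ωB97M-V/def2-TZVP//B3LYP-D3(BJ)/def2-SVP in the gas phase that comes to 10.9 kcal/mol. The same zero, taken in free energy, gives a barrier in free energy (low modes after Grimme, 1 atm) above the complex of the two partners at ωB97M-V/def2-TZVP//B3LYP-D3(BJ)/def2-SVP in the gas phase that comes to 12.4 kcal/mol. The gap between the two zeros has a figure of its own. Counted from the complex of the two partners the barrier in electronic energy at B3LYP-D3(BJ)/def2-SVP in the gas phase is 8.0 kcal/mol higher than counted from the separated molecules. The depth of the complex is no sharp number here: in a double-zeta basis close partners borrow each other's basis functions, and that lowers both the complex and the transition state by a few kcal/mol against the separated molecules.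

Now the end of the path. The step has a reaction energy of -80.2 kcal/mol in electronic energy between the minima at the two ends of the path at B3LYP-D3(BJ)/def2-SVP in the gas phase. It also has a reaction energy of -87.6 kcal/mol in electronic energy between the minima at the two ends of the path at ωB97M-V/def2-TZVP//B3LYP-D3(BJ)/def2-SVP in the gas phase. The step also shows a reaction energy of -95.0 kcal/mol in electronic energy between the separate, relaxed molecules of the two sides at ωB97M-V/def2-TZVP//B3LYP-D3(BJ)/def2-SVP in the gas phase. The blind forecast of -76.0 kcal/mol for the reaction energy in electronic energy between the separate, relaxed molecules of the two sides at ωB97M-V/def2-TZVP//B3LYP-D3(BJ)/def2-SVP in the gas phase was 19.0 kcal/mol too high.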